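How high is the barrier of this step, and what margin should I keep for a further step of its kind?

Start with the drawing: `N#CCC1CC[C:2](=[O+:7][O-:4])[CH2:3]C1>>N#CC[C@H]1CC[C:2]([O:7][OH:4])=[CH:3]C1`. On the left stands a six-membered carbon ring. At C2 it carries a carbonyl oxide: C2 is double-bonded to O7, O7 bears a formal positive charge and is singly bonded to O4, and O4 at the end bears a formal negative charge. Next to C2 lies C3, a ring methylene, and H3 is one of its two hydrogens. A cyanomethyl group stands on the ring carbon three bonds from C2 by either way round.

As drawn, from left to right, this step is a 1,4-shift of a hydrogen from the syn alkyl group of a carbonyl oxide to its end oxygen.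

The H3-C3 bond breaks and the H3-O4 bond forms. C3-C2 rises to a double bond, and C2-O7 drops to a single bond. New in `N#CC[C@@H]1C[CH:3]=[C:2]([O:7][OH:4])CC1` are a cyclohexene ring and a hydroperoxy group on C2, with O4 bearing the former H3; C3 now bears one hydrogen, and both oxygens are formally neutral.

The two barriers are taken from the reactant at its lowest located minimum; one level serves throughout, B3LYP-D3(BJ)/def2-SVP in the gas phase, for geometries and harmonic frequencies too; in this class one molecule passes through the saddle point. The energy that vibrations keep at absolute zero, the zero-point energy, differs between starting point and saddle point: that difference is added to the electronic barrier. A barrier of 12.2 kcal/mol with zero-point energy stands beside this step's electronic barrier of 14.9 kcal/mol: the correction is -2.7 kcal/mol. 63 steps counted for the class: a median correction of -2.7 kcal/mol, four in five between -3.1 kcal/mol and -2.4 kcal/mol; this step's correction lies inside that range. An estimate for a further step of the class: its electronic barrier with 2.7 kcal/mol taken off, give or take 0.4 kcal/mol; at least four counted steps in five bear that out. For this step the median correction gives 12.2 kcal/mol, the computed barrier 12.2 kcal/mol: a gap of 0.0 kcal/mol, inside the margin.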